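`[CH:4]#[N+:8][S-:2].COC[C:5](c1ncco1)=[O:9]`

The bonds to be made are C4-C5 and S2-O9, in the reaction `[CH:4]#[N+:8][S-:2].COC[C:5](c1ncco1)=[O:9]>>COC[C@:5]1(c2ncco2)[CH:4]=[N:8][S:2][O:9]1`. As drawn, from left to right, this step is a 1,3-dipolar cycloaddition of a nitrile sulfide to a carbonyl group. This way round is one of two ways in which these two partners could add; calculation alone does not settle which way such partners take in an experiment. The nitrile sulfide `[CH:4]#[N+:8][S-:2]` is a chain of three heavy atoms: C4 carries a single hydrogen and a triple bond to N8, which bears a positive formal charge, and S2, bound to N8 alone, bears a negative formal charge. The ketone `COC[C:5](=[O:9])c1ncco1` has its carbonyl carbon C5 double-bonded to O9. C5 also carries a methoxymethyl group and an oxazole ring, attached through the ring carbon that stands between the ring nitrogen and the ring oxygen. C5-O9 drops to a single bond. C4-N8, triple in the nitrile sulfide, is a double bond in the product `COC[C@:5]1(c2ncco2)[CH:4]=[N:8][S:2][O:9]1`, a five-membered ring of C5, C4, N8, S2 and O9 that carries no formal charge. In this product C5 bears four different groups, and the drawing shows one configuration at that centre. One level serves throughout, B3LYP-D3(BJ)/def2-SVP, and the energies are electronic; no structure was relaxed in a solvent model: each such model acts on the gas-phase geometries as they are; a barrier is counted from the separated molecules. This step's barrier is 11.4 kcal/mol in the gas phase and 16.5 kcal/mol in a conductor-like polarizable continuum model of acetonitrile; that makes a shift of +5.1 kcal/mol. Across the 49 steps counted in this class, the shifts centre on a median of +3.8 kcal/mol, with eight of ten inside +2.1 kcal/mol to +5.4 kcal/mol; this step does not belong to those counted and lies within that span; this step carries the note above, and most steps with such a note were left out of such counts. With a further step of the class in view, add 3.8 kcal/mol to the value in the gas phase, and the result estimates that step's barrier in the conductor-like model of acetonitrile; the margin that goes with the estimate is 1.7 kcal/mol (so far does the span reach from its median); the margin takes up the spread of the shift: how near a continuum model comes to a real solvent is another matter. For the step at hand, 11.4 kcal/mol plus 3.8 kcal/mol gives 15.2 kcal/mol; in the conductor-like model of acetonitrile the calculation finds 16.5 kcal/mol; the gap, 1.3 kcal/mol, lies inside the margin; the barrier in the gas phase, left as it is, lies 5.1 kcal/mol from the value computed in the conductor-like model of acetonitrile.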